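Which bonds have to be made in `c1ccc([C:9]#[N+:2][S-:6])cc1.c1ccc([C:3]#[CH:5])nc1>>c1ccc(-[c:9]2[n:2][s:6][cH:5][c:3]2-c2ccccn2)cc1`? Two bonds form, C9-C3 and S6-C5, and none of the drawn bonds breaks. In the left-hand molecule, C9 carries the phenyl ring and is triply bonded to N2, which carries S6. N2 bears a formal plus charge and S6 a formal minus charge. In the alkyne, C3 carries the pyridine ring and is triply bonded to C5, the end that bears hydrogen. In the product, C9, N2, S6, C5 and C3 make up a ring of five atoms, and the product has no formal charges. The phenyl ring stays on C9 and the pyridine ring on C3.

The step drawn here, read from left to right, is a 1,3-dipolar cycloaddition of a nitrile sulfide to an alkyne.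

Where do the structures come from? The saddle point and the minima on both sides were optimised at B3LYP-D3(BJ)/def2-SVP in the gas phase. The other two levels, B3LYP-D3(BJ)/6-31G(d) and B3LYP/6-31G(d), are single points on those geometries.

Two questions are open. What does going from the geometry's own level to B3LYP-D3(BJ)/6-31G(d) do to the barrier? And what does going to B3LYP/6-31G(d) do to it? Energies are given in electronic energy at B3LYP-D3(BJ)/def2-SVP in the gas phase and a barrier is counted from the separated molecules, unless something else is named.

Take the basis set first: the names of the two levels differ there alone. With B3LYP-D3(BJ)/def2-SVP as the reference, B3LYP-D3(BJ)/6-31G(d)//B3LYP-D3(BJ)/def2-SVP moves the barrier, counted from the separated molecules, by no more than 0.3 kcal/mol, in electronic energy in the gas phase: the two values count as about the same.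

The next level keeps that basis set and leaves the dispersion term out of its name. With B3LYP-D3(BJ)/def2-SVP as the reference, B3LYP/6-31G(d)//B3LYP-D3(BJ)/def2-SVP gives a barrier, counted from the separated molecules, that is 13.3 kcal/mol higher, in electronic energy in the gas phase.

How high is the barrier itself at each level, taken in the same order? For the structures as optimised, the calculation gives a barrier of 4.3 kcal/mol in electronic energy above the separated molecules at B3LYP-D3(BJ)/def2-SVP in the gas phase. The single points on those structures then give a barrier of 4.6 kcal/mol in electronic energy above the separated molecules at B3LYP-D3(BJ)/6-31G(d)//B3LYP-D3(BJ)/def2-SVP in the gas phase. The remaining level gives a barrier of 17.6 kcal/mol in electronic energy above the separated molecules at B3LYP/6-31G(d)//B3LYP-D3(BJ)/def2-SVP in the gas phase.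

What lies between the two reactants and the ring product at these three levels? At the end of the path, the calculation arrives at a -80.1 kcal/mol reaction energy in electronic energy between the separate, relaxed molecules of the two sides at B3LYP-D3(BJ)/def2-SVP in the gas phase. Beside it stands a -80.9 kcal/mol reaction energy in electronic energy between the separate, relaxed molecules of the two sides at B3LYP-D3(BJ)/6-31G(d)//B3LYP-D3(BJ)/def2-SVP in the gas phase. The third value is a -70.5 kcal/mol reaction energy in electronic energy between the separate, relaxed molecules of the two sides at B3LYP/6-31G(d)//B3LYP-D3(BJ)/def2-SVP in the gas phase.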